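Notes to self on one step, structures first: `C/[C:7](N)=[C:8](/O)[CH:4]=[O:9]>>C[C@H:7](N)[C:8](O)=[C:4]=[O:9]`. On the left, C7 carries a methyl group and an amino group, C8 a hydroxyl group, and C4 is the carbon of an aldehyde group, with H4 on it and O9 doubly bonded to it.

The class of this step gathers steps that start from one molecule, drawn from a public data set and recomputed at one level, in each of which, as here, a carbon-hydrogen bond forms, a carbon-hydrogen bond breaks, a carbon-carbon single bond becomes a double bond and a carbon-carbon double bond becomes a single bond. The sorting looks at the changing bonds and at which of them share an atom, at nothing beyond in the molecule; the members hold up to 8 non-hydrogen atoms.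

The reactant is an unbranched chain of four carbons: the methyl carbon, C7, C8, C4. C7 and C8 share the carbon-carbon double bond, with the amino group on one end of it and the hydroxyl group on the other, and the aldehyde group is attached to C8. H4 is the aldehyde hydrogen, and C7 stands across C8 from C4. In this one step C4-H4 breaks and C7-H4 forms. C8-C4 rises to a double bond and C8-C7 drops to a single bond. At the saddle point C7, C8, C4 and H4 form a ring of four atoms, and O9 lies outside it. The product is a ketene running through C8, C4 and O9, with the hydroxyl group on C8, and C7 is now a saturated stereocentre bearing the former H4.

Both barriers count from the minimum at the reactant end of the path, at B3LYP-D3(BJ)/def2-SVP in the gas phase, with geometries and harmonic frequencies of that level; in this class one molecule passes through the saddle point. The zero-point energy is the vibrational energy left at absolute zero; the saddle point's share less the starting point's is added to the electronic barrier. -3.8 kcal/mol: that is the correction of this step, whose barrier is 67.7 kcal/mol in electronic energy and 63.9 kcal/mol with zero-point energy. 194 steps of the class are counted: their median correction is -4.1 kcal/mol, and four of five run from -4.6 kcal/mol to -3.4 kcal/mol; this step's correction lies inside that range. Taking 4.1 kcal/mol off the electronic barrier of each of these steps gave the one with zero-point energy to within 0.7 kcal/mol in at least four cases in five: the margin to keep. Checked on this step itself: 63.6 kcal/mol from the rule, 63.9 kcal/mol from the calculation, a distance of 0.3 kcal/mol, inside the margin.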